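I look at what sits on the reacting atoms in `C[CH:7]=[N+:9]=[N-:2].C[C:4]#[C:6]c1ccco1>>C[C@@H:7]1[N:9]=[N:2][C:6](c2ccco2)=[C:4]1C`. C7 carries a methyl group and one hydrogen. C4 carries a methyl group. C6 carries the furan ring, joined through the ring carbon next to oxygen. N9 stands between C7 and N2. The step drawn here, read from left to right, is a 1,3-dipolar cycloaddition of a diazo compound to an alkyne. Partner A is `C[CH:7]=[N+:9]=[N-:2]`, which bears N2, C7 and N9, and partner B is `C[C:4]#[C:6]c1ccco1`, which bears C4 and C6.

Two bonds have to form: C7-C4 and N2-C6. C7-N9 drops to a single bond. C4-C6 drops to a double bond. The product is a ring of five atoms. I will track these bonds closely. By bond order is meant the Wiberg bond order in the IAO basis, by charge the IAO charge, at B3LYP-D3(BJ)/def2-SVP.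

What would one expect from the structures alone? The forecaster reasoned that partner A would donate from its carbon end into the alkyne. C7 should then bond more strongly than N2. The forecaster thought that the furan ring would delocalise a deficiency developing on C6, but had the polarity backwards: donation into C4 would build up electron density on C6. The forecaster concluded that C7-C4 would be further along in bond order than N2-C6 at the transition state. The forecaster expected a partly formed C7-C4 contact, and it expected N2-C6 to be longer. The methyl group on C7 should help the barrier down. The triple bond would have to bend, and the furan conjugation would add a penalty. The forecaster judged the barrier from the balance of those two.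

Now the saddle point itself. The optimised structure has 2.25 Å for C7-C4 and 2.40 Å for N2-C6 at the transition state. The forecast of 2.20 Å for C7-C4 came out 0.05 Å too short, which counts as a hit. The forecast of 2.55 Å for N2-C6 came out 0.15 Å too long, which counts as a hit. The finished ring has C7-C4 at 1.50 Å at the product end of the path and N2-C6 at 1.44 Å.

How far has each new bond come? C7-C4 stands at 29% of its change in bond order at the transition state, and N2-C6 stands at 20% of its change in bond order. The bond order of C7-C4 at the transition state, 0.30, is larger than that of N2-C6, 0.21. On the relative progress of this pair, the blind forecast that C7-C4 would be further along than N2-C6 at the transition state has the numbers leaning in its favour: they put C7-C4 ahead, though not by enough on every measure for a firm call. Elsewhere in the ring I find C7-N9 with a bond order of 1.30 at the transition state, C4-C6 with a bond order of 2.41 and N9-N2 with a bond order of 2.31. Where does this point lie on the path? On average the two forming bonds stand at 25% of their change in bond order. The transition state is early, and along the path the bonds change in one stage.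

Now the height of the climb. The level is ωB97M-V/def2-TZVP//B3LYP-D3(BJ)/def2-SVP in the gas phase, the energies are given in electronic energy and a barrier is counted from the separated molecules, unless something else is named. The calculation gives a 16.2 kcal/mol barrier at ωB97M-V/def2-TZVP//B3LYP-D3(BJ)/def2-SVP in the gas phase, in electronic energy, above the separated molecules. The blind forecast of 18.0 kcal/mol for the barrier in electronic energy above the separated molecules at ωB97M-V/def2-TZVP//B3LYP-D3(BJ)/def2-SVP in the gas phase came out 1.8 kcal/mol too high, which counts as a hit.

What does it cost to bend each partner into shape? The electronic distortion energy of partner B at B3LYP-D3(BJ)/def2-SVP in the gas phase, 12.1 kcal/mol, is smaller than that of partner A, 14.4 kcal/mol. I set the attraction between them beside those costs. The 14.4 kcal/mol of electronic energy to distort partner A, the 12.1 kcal/mol of electronic energy to distort partner B and the electronic interaction energy of -13.2 kcal/mol between them add up to the barrier of 13.3 kcal/mol in electronic energy above the separated molecules at B3LYP-D3(BJ)/def2-SVP in the gas phase.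

Where does the step end? The calculation puts it at a -59.7 kcal/mol reaction energy at ωB97M-V/def2-TZVP//B3LYP-D3(BJ)/def2-SVP in the gas phase, in electronic energy, between the separate, relaxed molecules of the two sides.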